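Start with the frontier orbitals of the two molecules: partner A is `C[C:5](C)=[S+:6][O-:1]`, which bears O1, C5 and S6, and partner B is `[CH:2]#[C:8]c1ccc(Cl)cc1`, which bears C2 and C8. Partner A has the HOMO of partner A at -6.4 eV at B3LYP-D3(BJ)/def2-SVP and the LUMO of partner A at -1.8 eV at B3LYP-D3(BJ)/def2-SVP. Partner B has the HOMO of partner B at -6.5 eV at B3LYP-D3(BJ)/def2-SVP and the LUMO of partner B at -1.3 eV at B3LYP-D3(BJ)/def2-SVP.

What do these two molecules make? The step as drawn is `C[C:5](C)=[S+:6][O-:1].Clc1ccc([C:8]#[CH:2])cc1>>C[C:5]1(C)[S:6][O:1][C:8](c2ccc(Cl)cc2)=[CH:2]1`. As drawn, from left to right, this step is a 1,3-dipolar cycloaddition of a sulfine (a thiocarbonyl oxide) to an alkyne.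

Which bonds have to change? Two bonds form, C5-C2 and O1-C8, and a five-membered ring closes through C5, S6, O1, C8 and C2. C5-S6 drops to a single bond. The triple bond C2-C8 is drawn double in the product, while S6-O1 is drawn single on both sides. S6 bears a formal positive charge and O1 a formal negative one. Two methyl groups sit on C5, a hydrogen on C2 and the chlorophenyl group on C8. Which of the new bonds starts to change first, and does the path pass through one stage or two?

Which way does charge run as the partners meet? The two pairings of orbitals across the partners show a gap of 4.8 eV from the HOMO of partner B to the LUMO of partner A at B3LYP-D3(BJ)/def2-SVP and a gap of 5.0 eV from the HOMO of partner A to the LUMO of partner B at B3LYP-D3(BJ)/def2-SVP. For the charges and bonds that come next, charges are IAO charges and bond orders are Wiberg bond orders in the IAO basis, at B3LYP-D3(BJ)/def2-SVP. In the calculation, partner B has given up 0.05 e of charge at the transition state, and partner A has taken up 0.05 e of charge at the transition state.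

How long are the new bonds at the saddle point? The optimised structure has lengths of 2.05 Å for C5-C2 and 2.47 Å for O1-C8 at the transition state. The ring in the product has a C5-C2 distance of 1.51 Å at the product end of the path and an O1-C8 distance of 1.37 Å.

Which new bond has come further? C5-C2 stands at 43% of its change in bond order at the transition state, and O1-C8 stands at 19% of its change in bond order. At the transition state, O1-C8 is less advanced than C5-C2. Along the path C5-C2 changes before O1-C8. Along the path the bonds change in one stage, with a synchronicity of 0.62 at the transition state.

What has become of the bonds already present? The same structure carries a C5-S6 bond order of 1.23 at the transition state, a C2-C8 bond order of 2.39 and an S6-O1 bond order of 1.17.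

Where on the path does this point lie? The transition state is early, and on average the two forming bonds stand at 31% of their change in bond order at the transition state.

How high is the climb to it? Here the level is ωB97X-D/def2-TZVP//B3LYP-D3(BJ)/def2-SVP in the gas phase, energies are told in electronic energy and a barrier is measured from the separated molecules, save where something else is named. The calculation gives a 25.6 kcal/mol barrier in electronic energy above the separated molecules at ωB97X-D/def2-TZVP//B3LYP-D3(BJ)/def2-SVP in the gas phase.

Where does the step end? It closes with a -46.2 kcal/mol reaction energy in electronic energy between the separate, relaxed molecules of the two sides at ωB97X-D/def2-TZVP//B3LYP-D3(BJ)/def2-SVP in the gas phase.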